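Two bonds have to be made in `O=C1CC[N+:9](=[CH2:6])[N-:3]1.c1cncc(C[C:4]#[CH:2])c1>>O=C1CC[N:9]2[CH2:6][CH:2]=[C:4](Cc3cccnc3)[N:3]12`: C6-C2 and N3-C4. Nothing has to be broken outright. C6-N9 drops to a single bond, and C2-C4 drops from a triple to a double bond. As drawn, from left to right, this step is a 1,3-dipolar cycloaddition of an azomethine imine to an alkyne. The first reactant, `[CH2:6]=[N+:9]1CCC(=O)[N-:3]1`, is a five-membered ring that holds a carbonyl group and two adjacent nitrogen atoms. N9 carries the formal positive charge and the exocyclic methylene carbon C6; N3 carries the formal negative charge and the bond to the carbonyl carbon. The second reactant, `[CH:2]#[C:4]Cc1cccnc1`, is a terminal alkyne: C2 bears the hydrogen, and C4 bears the methylene group that links the triple bond to the pyridine ring. C6 meets C2 and N3 meets C4, so a new ring closes through N9. The product, `O=C1CC[N:9]2[CH2:6][CH:2]=[C:4](Cc3cccnc3)[N:3]12`, holds two five-membered rings that share a nitrogen-nitrogen bond. The pyridine ring stays attached through its methylene group to C4, which keeps a double bond to C2.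

The path is followed through the two forming bonds, C6-C2 and N3-C4. Here the level is B3LYP-D3(BJ)/def2-SVP in the gas phase, energies are told in electronic energy and a barrier is measured from the complex of the two partners, save where something else is named. By bond order is meant the Wiberg bond order in the IAO basis, by charge the IAO charge. The atoms to look at are C6 with C2, and N3 with C4. 26% into the stretch of the path in which the bonds change, the electronic energy at B3LYP-D3(BJ)/def2-SVP in the gas phase stands at 11.4 kcal/mol above the complex of the two partners; C6-C2 is 2.23 Å long (bond order 0.27), N3-C4 is 2.49 Å long (0.15). Where does the transition state lie? The transition state lies at 32% of the stretch of the path in which the bonds change. How high is that saddle point? The calculation finds a barrier that comes to 12.0 kcal/mol above the complex of the two partners, in electronic energy at B3LYP-D3(BJ)/def2-SVP in the gas phase. Beside it stands a barrier that comes to 15.8 kcal/mol above the complex of the two partners, in electronic energy at ωB97M-V/def2-TZVP//B3LYP-D3(BJ)/def2-SVP in the gas phase. Which of the two new bonds has come further there? C6-C2 is further along than N3-C4 at the transition state. How far have the two bonds come on average? The two forming bonds have made 27% of their change in bond order at the transition state, on average: by that measure (under 40% early, over 60% late) it is early; where it lies on the way, in per cent of the stretch, is another measure. Do C6-C2 and N3-C4 change together or one after the other? Along the path N3-C4 lags behind C6-C2. C6-C2 has made half of its change by 40% of the stretch of the path in which the bonds change, and N3-C4 has made half of its change by 64% of that stretch. The path runs in one stage.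

The bonds to look at again are C6-C2 and N3-C4. 98% into the stretch of the path in which the bonds change, the electronic energy at B3LYP-D3(BJ)/def2-SVP in the gas phase stands at 40.8 kcal/mol below the complex of the two partners; C6-C2 is 1.53 Å long (bond order 1.00), N3-C4 is 1.54 Å long (0.95). At 98% of that stretch the path is not yet at its end: the energy there lies 12.6 kcal/mol above the minimum at the product end of the path. The step as a whole comes with a reaction energy that comes to -53.4 kcal/mol between the minima at the two ends of the path, in electronic energy at B3LYP-D3(BJ)/def2-SVP in the gas phase.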